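The propyl member: `CC[C:6]#[N+:9][CH2-:5].CCC[C:8]#[N:3]>>CCC[C:8]1=[N:3][CH2:5][N:9]=[C:6]1CC`

The methoxymethyl member: `CC[C:6]#[N+:9][CH2-:5].COC[C:8]#[N:3]>>CC[C:6]1=[N:9][CH2:5][N:3]=[C:8]1COC`

The two reactions shown share their class: either one, taken from left to right as drawn, is a 1,3-dipolar cycloaddition of a nitrile ylide to a cyano group.

Same in both: the left-hand side holds the same nitrile ylide, its methylene end C5 bound to N9, and N9 triply bound to C6, which carries an ethyl group. Formal charges sit on it, minus on C5 and plus on N9. Beside it stands a nitrile, with C8 and N3 as its cyano group. The right-hand side of each reaction is one uncharged molecule with a five-membered ring. Read round that ring, the atoms are C5, N3, C8, C6 and N9. Two bonds are new on the right in both members: C6-C8 and C5-N3. No bond is gone outright. The C8-N3 triple bond of the left is a double bond on the right, and so is the triple bond of the ylide. The formal charges are gone.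

Now the one change. The group on C8 is propyl in the propyl member and methoxymethyl in the methoxymethyl member. It stands on C8 on both sides: on the cyano carbon at left, on a ring carbon at right, so directly on an atom whose bonds change. Counted outward from C8, each group opens with a methylene; the atom bonded to that methylene is a carbon in the propyl member and an oxygen in the methoxymethyl member, and each chain ends in a methyl.

Reaction energies are ranked with their signs, the more negative being the lower, and not ranked at 1.0 kcal/mol or less apart; neither kind of energy has structures of its own: structures and harmonic frequencies are those of B3LYP-D3(BJ)/def2-SVP; what is compared throughout is the reaction energy at B3LYP-D3(BJ)/def2-SVP in the gas phase; one definition serves both members: right-hand side less left-hand side, taken between the separate, relaxed molecules of the two sides; free energy is meant at 298.15 K, with each molecule as an ideal gas at 1 atm; both reactions join two molecules into one; the entropy lost with the free motion of two molecules enters only the free energy, with a plus sign.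

In electronic energy, -61.7 kcal/mol is computed as the reaction energy of the propyl member, -64.5 kcal/mol as that of the methoxymethyl member; the methoxymethyl member's reaction energy is the lower of the two, by 2.8 kcal/mol.

In free energy the reaction energy of the propyl member is -43.0 kcal/mol and that of the methoxymethyl member -46.0 kcal/mol, so that the methoxymethyl member lies 3.0 kcal/mol lower.

Run the methoxymethyl member's reaction forwards and the propyl member's backwards, on paper: the energy of that exchange is the methoxymethyl member's reaction energy less the propyl member's.

The step from electronic energy to free energy changes the reaction energy of the propyl member by +18.7 kcal/mol and that of the methoxymethyl member by +18.5 kcal/mol: the difference goes from -2.8 kcal/mol to -3.0 kcal/mol, a change of 0.2 kcal/mol.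

For 38 pairs from 30 reactions of the class, by size, reaction energies shift by 18.7 kcal/mol in the median and differences change by 0.7 kcal/mol; eight in ten differences change by no more than 1.4 kcal/mol; 27 pairs can be ranked in electronic energy, and in free energy the ranking is unchanged in 24, reversed in 1 and lost, as too close, in 2; this pair was itself counted.

For one more pair from the class, the difference in electronic energy serves as the estimate in free energy, to within 1.4 kcal/mol eight times out of ten; of the 27 ranked pairs the ranking survives in 24; single reaction energies are shifted at least twice as much, 18.7 kcal/mol against 0.7 kcal/mol in the median; the counts compare one setting with the other and give no verdict on the harmonic treatment.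

Carried over unchanged, this pair's difference would be off by 0.2 kcal/mol, within the 1.4 kcal/mol allowed; in electronic energy as in free energy, the lower reaction energy belongs to the methoxymethyl member.

How often such an estimate holds was counted on some computed cases of the class; for further cases it may hold less often.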